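How high is the barrier of this step, and how much does that number change from one level of theory to another?

Let us begin with the drawing and see what sits on the reacting atoms: `[CH2:6]=[N+:5]=[N-:7].COc1cccc(C[C:3]#[CH:2])c1>>COc1cccc(C[C:3]2=[CH:2][N:7]=[N:5][CH2:6]2)c1`. In the left-hand molecule, C6 is a methylene end, carrying two hydrogens and bound to N5. N5 carries the positive formal charge, and N7, the terminal nitrogen, carries the negative one. In the other partner, C2 is the alkyne end with one hydrogen. C3, the inner alkyne carbon, carries a methylene group, and that group links the alkyne to a benzene ring with a methoxy group in the meta position.

Now compare the two sides. C6-C3 forms and N7-C2 forms, so two new bonds join the partners. C3, C2, N7, N5 and C6 make up a ring of five atoms in the product. C6-N5 drops to a single bond, and C3-C2, triple on the left, is double on the right. The step drawn here, read from left to right, is a 1,3-dipolar cycloaddition of a diazo compound to an alkyne.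

The saddle point and the minima on both sides were optimised at B3LYP-D3(BJ)/def2-SVP, and at the saddle point the reacting atoms form a ring of five atoms. Every other level here is a single point on those structures. That leaves two open questions. How high is the saddle point, and what does each level make of it?

Energies are given in electronic energy at B3LYP-D3(BJ)/def2-SVP in the gas phase and a barrier is counted from the separated molecules, unless something else is named. For the geometry's own level, the calculation has a barrier of 12.2 kcal/mol at B3LYP-D3(BJ)/def2-SVP in the gas phase, in electronic energy, above the separated molecules. The whole step comes with a reaction energy of -56.2 kcal/mol at B3LYP-D3(BJ)/def2-SVP in the gas phase, in electronic energy, between the separate, relaxed molecules of the two sides.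

Stay with the same basis set and take one functional after another. The next level brings a barrier of 18.9 kcal/mol at B3LYP/def2-SVP//B3LYP-D3(BJ)/def2-SVP in the gas phase, in electronic energy, above the separated molecules. Across the step it has a reaction energy of -50.4 kcal/mol at B3LYP/def2-SVP//B3LYP-D3(BJ)/def2-SVP in the gas phase, in electronic energy, between the separate, relaxed molecules of the two sides. Set against B3LYP-D3(BJ)/def2-SVP, B3LYP/def2-SVP//B3LYP-D3(BJ)/def2-SVP raises the barrier, counted from the separated molecules, by 6.7 kcal/mol; both barriers are in electronic energy in the gas phase. Another functional on that basis set brings a barrier of 11.1 kcal/mol at PBE0-D3(BJ)/def2-SVP//B3LYP-D3(BJ)/def2-SVP in the gas phase, in electronic energy, above the separated molecules. The step as a whole then has a reaction energy of -65.3 kcal/mol at PBE0-D3(BJ)/def2-SVP//B3LYP-D3(BJ)/def2-SVP in the gas phase, in electronic energy, between the separate, relaxed molecules of the two sides.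

What about the two levels with other basis sets? One of them brings a barrier of 15.1 kcal/mol at M06-2X/6-311+G(d,p)//B3LYP-D3(BJ)/def2-SVP in the gas phase, in electronic energy, above the separated molecules. Its value for the step is a reaction energy of -55.6 kcal/mol at M06-2X/6-311+G(d,p)//B3LYP-D3(BJ)/def2-SVP in the gas phase, in electronic energy, between the separate, relaxed molecules of the two sides. Set against B3LYP-D3(BJ)/def2-SVP, M06-2X/6-311+G(d,p)//B3LYP-D3(BJ)/def2-SVP raises the barrier, counted from the separated molecules, by 2.9 kcal/mol; both barriers are in electronic energy in the gas phase. The remaining level brings a barrier of 17.6 kcal/mol at ωB97X-D/def2-TZVP//B3LYP-D3(BJ)/def2-SVP in the gas phase, in electronic energy, above the separated molecules. For the step it has a reaction energy of -57.2 kcal/mol at ωB97X-D/def2-TZVP//B3LYP-D3(BJ)/def2-SVP in the gas phase, in electronic energy, between the separate, relaxed molecules of the two sides. Set against B3LYP-D3(BJ)/def2-SVP, ωB97X-D/def2-TZVP//B3LYP-D3(BJ)/def2-SVP raises the barrier, counted from the separated molecules, by 5.4 kcal/mol; both barriers are in electronic energy in the gas phase.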